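`[CH3:9][OH:5].FC(F)[C:8](C(F)(F)F)=[O:4]>>[CH2:9]=[O:5].FC(F)[C@@H:8](C(F)(F)F)[OH:4]`

`[CH3:9][OH:5].CC(C)C[C:8](C(F)(F)F)=[O:4]>>[CH2:9]=[O:5].CC(C)C[C@@H:8](C(F)(F)F)[OH:4]`

Taken from left to right as drawn, the one reaction is an uncatalysed transfer of two hydrogens from an alcohol to a carbonyl group and so is the other.

The single change between the two structures: the group on C8, which is a difluoromethyl group in the difluoromethyl member and an isobutyl group in the isobutyl member. Its attachment carbon carries two fluorines and one hydrogen in the difluoromethyl member; in the isobutyl member it is a methylene carbon, leading on to a carbon with two methyl groups. Either way the group is bonded straight to C8, an atom whose bonds change, on both sides of the arrow. Left-hand side, both members: methanol, with H9 on C9 and H5 on O5, plus a trifluoromethyl ketone with C8 as its carbonyl carbon and O4 as its carbonyl oxygen. Right-hand side, both members: formaldehyde plus a secondary alcohol. Bonds to note once for both: H9-C8 and H5-O4 are the two new bonds on the right. H9-C9 and O5-H5 are gone. C8-O4 drops to a single bond, and C9-O5 rises to a double bond.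

Either member's reaction energy is a difference between the separate, relaxed molecules of the two sides: right-hand side less left-hand side; what is compared throughout is the reaction energy at B3LYP-D3(BJ)/def2-SVP in the gas phase; reaction energies are ranked with their signs, the more negative being the lower, and not ranked at 1.0 kcal/mol or less apart; reactants and products keep the structures optimised at B3LYP-D3(BJ)/def2-SVP, where their harmonic frequencies are computed as well; in the free energies the temperature is 298.15 K and each molecule is an ideal gas at 1 atm.

The difluoromethyl member has a reaction energy of -7.7 kcal/mol in electronic energy, the isobutyl member one of 0.4 kcal/mol, so that the difluoromethyl member lies 8.1 kcal/mol lower.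

The reaction energies in free energy are -6.6 kcal/mol (the difluoromethyl member) and 1.6 kcal/mol (the isobutyl member); the difluoromethyl member's reaction energy is the lower of the two, by 8.2 kcal/mol.

Subtracting the difluoromethyl member's reaction energy from the isobutyl member's gives the energy of a formal exchange: the isobutyl member's reaction forwards, the difluoromethyl member's backwards.

From electronic energy to free energy, +1.1 kcal/mol is the shift of the difluoromethyl member's reaction energy and +1.2 kcal/mol that of the isobutyl member's; the difference was +8.1 kcal/mol and becomes +8.2 kcal/mol: a change of 0.1 kcal/mol.

For this class the count runs over 242 pairs, which draw on 215 reactions: by size, reaction energies shift by 0.9 kcal/mol in the median and differences change by 0.4 kcal/mol; eight in ten differences change by no more than 0.9 kcal/mol; 153 pairs can be ranked in electronic energy, and in free energy the ranking is unchanged in 142, reversed in none and lost, as too close, in 11; this pair was itself counted.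

Looking ahead to the next pair of this class, the difference in electronic energy is kept as the estimate in free energy, with 0.9 kcal/mol either way covering eight cases out of ten; in 142 of the 153 ranked pairs the lower member stays the same; single reaction energies are shifted at least twice as much, 0.9 kcal/mol against 0.4 kcal/mol in the median; agreement between the two settings is counted; the accuracy of the harmonic treatment is a separate matter.

In this pair the difference changes by 0.1 kcal/mol, within the rule's 0.9 kcal/mol; and the difluoromethyl member keeps the lower reaction energy from electronic energy to free energy.

How often such an estimate holds was counted on some computed cases of the class; for further cases it may hold less often.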